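The forecaster could see the structures, the bonds that change, the level, the medium and what was asked; it could see no number from the calculation. The step it looked at is this: `COc1cccc([C:1]2=[CH:6][CH2:3][S:5](=O)(=O)[C@@H:4]2C)c1>>COc1cccc(/[C:1]([CH:6]=[CH2:3])=[CH:4]/C)c1.O=[S:5]=O`. The step drawn here, read from left to right, is a cheletropic loss of sulfur dioxide from a 3-sulfolene to a diene.

What can anyone read off the drawing? The ring on the left has five members. It runs through C1, C6, C3, S5 and C4. S5 carries two oxygen atoms, and C1 and C6 are joined by a double bond. C1 also bears the methoxyphenyl ring, C4 bears a methyl group and a hydrogen, and C3 is a plain methylene. On the right the sulfur has left with its two oxygens. C3-S5 breaks and C4-S5 breaks. C3-C6 rises to a double bond, C1-C4 rises to a double bond, and C6-C1 drops to a single bond.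

The drawing leaves three things open: how far each carbon-sulfur bond stretches at the saddle point, where on the path that point lies, and what its height is.

The forecaster argued that two strong sigma bonds would have to stretch at once with only the developing diene conjugation to compensate. From that it inferred a figure for the barrier. The forecaster reasoned that the methyl group would make C4 a secondary carbon on sulfur. It judged the bond from C4 to S5 to be the weaker of the two, and it expected that bond to be the longer one at the transition state. It expected C3-S5 to stretch as well, by a lesser amount. The forecaster concluded that the saddle point would lie midway along the path and lean to neither end.

Is there one saddle point between the two ends at all? The optimised transition state has a single imaginary frequency of 289i cm-1, and the path runs in one stage. What does that motion do to the two carbon-sulfur bonds? C3-S5 makes up 50% of the stretching of the two breaking bonds in the imaginary mode, and C4-S5 makes up 50% of the stretching of the two breaking bonds in the imaginary mode.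

Now the lengths, bond by bond. On the methylene side the ring starts with C3-S5 at 1.84 Å at the reactant end of the path and the saddle point has C3-S5 at 2.46 Å at the transition state. The forecast of 2.35 Å for C3-S5 came out 0.11 Å too short, which counts as a hit. On the side of the methyl group the two structures have C4-S5 at 1.85 Å at the reactant end of the path and C4-S5 at 2.21 Å at the transition state. The forecast of 2.50 Å for C4-S5 came out 0.29 Å too long. The guess that C4-S5 would be the longer bond at the transition state does not hold: C3-S5 is the longer one.

How much bonding survives at those distances, and how far have the other bonds moved? A scale is needed for that: by bond order is meant the Wiberg bond order in the IAO basis, by charge the IAO charge, at B3LYP-D3(BJ)/def2-SVP. The saddle point carries a C3-S5 bond order of 0.28 at the transition state and a C4-S5 bond order of 0.40. In the carbon chain the same structure shows a C3-C6 bond order of 1.45, a C1-C4 bond order of 1.26 and a C6-C1 bond order of 1.43. And the charge on the sulfur atom? The ring holds 1.90 e on S5 at the reactant end of the path, and the saddle point holds 1.50 e on S5 at the transition state.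

Where along the path does that place the structure? C3-S5 has covered 64% of the way to its product bond order, and C4-S5 has covered 48% of the way to its product bond order. On average the two breaking bonds stand at 56% of their change in bond order. On where the saddle lies, the blind forecast that the transition state would be central holds: the saddle point is central.

Only the height is left to ask about, and for that the terms must be fixed: energies are given in electronic energy at ωB97M-V/def2-TZVP//B3LYP-D3(BJ)/def2-SVP in the gas phase, unless something else is named, and a barrier is counted from the minimum at the reactant end of the path. How much energy separates the two ends of the path? The calculation gives a reaction energy of 16.0 kcal/mol in electronic energy between the minima at the two ends of the path at ωB97M-V/def2-TZVP//B3LYP-D3(BJ)/def2-SVP in the gas phase. Does a surrounding medium move the climb? Going from the gas phase to the SMD (solvation model based on density) continuum model of acetonitrile at B3LYP-D3(BJ)/def2-SVP, in electronic energy, raises the barrier, counted from the minimum at the reactant end of the path, by 1.3 kcal/mol. Going from the gas phase to the SMD (solvation model based on density) continuum model of toluene at B3LYP-D3(BJ)/def2-SVP, in electronic energy, moves the barrier, counted from the minimum at the reactant end of the path, by 0.7 kcal/mol, which counts as about the same. That leaves the height itself, method by method: on the geometries optimised at B3LYP-D3(BJ)/def2-SVP, the saddle point's and those of the minima on both sides, the barrier in electronic energy above the minimum at the reactant end of the path in the gas phase comes to 23.7 kcal/mol at B3LYP-D3(BJ)/def2-SVP, 26.1 kcal/mol at B3LYP-D3(BJ)/6-31G(d), 28.5 kcal/mol at B3LYP-D3(BJ)/def2-TZVP, 35.8 kcal/mol at M06-2X/def2-TZVP and 37.9 kcal/mol at ωB97M-V/def2-TZVP. The blind forecast of 35.0 kcal/mol for the barrier in electronic energy above the minimum at the reactant end of the path at ωB97M-V/def2-TZVP//B3LYP-D3(BJ)/def2-SVP in the gas phase came out 2.9 kcal/mol too low.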